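I start with what is drawn. The hydroxy member is `C/[N:5]=[C:1](C)/[C:4](O)=[CH:9]\C`, and it closes to `C[N:5]1[C:1](C)=[C:4](O)[CH:9]1C`. The amino member is `C/[N:5]=[C:1](C)/[C:4](N)=[CH:9]\C`, and it closes to `C[N:5]1[C:1](C)=[C:4](N)[CH:9]1C`. Four atoms do the work: N5, C1, C4 and C9. N5 carries a methyl group. C1 carries a methyl group. C9 carries a methyl group and a hydrogen. C4 carries the group that varies, hydroxy in one case and amino in the other.

Now the bonds. C9-N5 forms, and that closes a ring of four atoms. C4-C9 drops to a single bond. C4-C1 rises to a double bond. C1-N5 drops to a single bond. The varied group sits on C4. C4 takes no part in the new bond. It is the neighbour of C9, which does.

What would one expect from the structures alone? The forecaster reasoned that a lone pair on C4 would feed into C4-C9 and should put extra electron density on C9. It pictured C9 as the nucleophilic end of the closure, and it pictured the imine unit as the accepting end. The forecaster judged the amino group to be the stronger lone-pair donor, so the amino member should have the better supported transition state. The forecaster thought that the hydroxy hydrogen could hold a stabilizing contact with N5 in the reactant, and that this contact would have to weaken during the twist. Both arguments should penalize the hydroxy member. The forecaster expected the effect to stay small.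

I need energies now, and I fix the convention: the level is ωB97M-V/def2-TZVP//B3LYP-D3(BJ)/def2-SVP in the gas phase and the energies are given in electronic energy, unless something else is named; a barrier is counted from the minimum at the reactant end of the path. For the two climbs, the calculation gives that the barrier in electronic energy above the minimum at the reactant end of the path at ωB97M-V/def2-TZVP//B3LYP-D3(BJ)/def2-SVP in the gas phase of the hydroxy member and that of the amino member lie 1.0 kcal/mol apart, which counts as about the same. On the forecast: the blind forecast that the amino member would have the lower barrier does not hold: the barrier in electronic energy above the minimum at the reactant end of the path at ωB97M-V/def2-TZVP//B3LYP-D3(BJ)/def2-SVP in the gas phase for the amino member, 47.1 kcal/mol, and that for the hydroxy member, 48.1 kcal/mol, are about the same.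

I turn to the transition states. As for where they lie on the path, the transition state is central in both members. The argument above rested on charge at C9 and at N5. Those two atoms are what I ask about next. For the meaning of these quantities, the charges are IAO charges and the bond orders are of Wiberg's kind, in the IAO basis, at B3LYP-D3(BJ)/def2-SVP. By the calculation, the two members are about the same in the charge on C9 and the charge on N5, all at the transition state.

Where does the step end? According to the calculation, the reaction energy in electronic energy between the minima at the two ends of the path at ωB97M-V/def2-TZVP//B3LYP-D3(BJ)/def2-SVP in the gas phase for the amino member, 14.5 kcal/mol, and that for the hydroxy member, 13.7 kcal/mol, are about the same.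

One check remains, the barriers at the level of the geometries. For hydroxy the calculation gives a 46.4 kcal/mol barrier in electronic energy above the minimum at the reactant end of the path at B3LYP-D3(BJ)/def2-SVP in the gas phase for the hydroxy member. For amino the calculation gives a 45.7 kcal/mol barrier in electronic energy above the minimum at the reactant end of the path at B3LYP-D3(BJ)/def2-SVP in the gas phase for the amino member.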